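`COC[C:3](=[O:7])[C@:8](C)([CH3:1])[O-:2]`

Two bonds have to be dealt with in this step: C1-C3 forms and C8-C1 breaks. As drawn, the reaction is `COC[C:3](=[O:7])[C@:8](C)([CH3:1])[O-:2]>>COC[C@@:3]([O-:7])([C:8](C)=[O:2])[CH3:1]`. As drawn, from left to right, this step is an alpha-ketol rearrangement of an alkoxide, a carbon group passing from the carbinol carbon to the carbonyl carbon.

Start on the left of the drawing. C3 is a carbonyl carbon: it has a double bond to O7, a methoxymethyl arm and a single bond to C8. C8 is the carbinol carbon next to it, and it carries the negatively charged O2 and two methyl groups. C1 is one of those two methyl carbons. On the right, C1 is bonded to C3, and C3 now carries O7 as the negatively charged oxygen. C8 has become the carbonyl carbon, with O2 as its oxygen, and it keeps the second methyl group. The methoxymethyl arm stays on C3 on both sides of the drawing, and C3 and C8 stay joined. C3-O7 drops to a single bond and O2-C8 rises to a double bond. C3 ends up with four different groups on it.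

That much the drawing gives; the rest comes from the calculation. The level is B3LYP-D3(BJ)/ma-def2-SVP (with p functions on hydrogen) in a conductor-like polarizable continuum model of water and the energies are given in electronic energy, unless something else is named; a barrier is counted from the minimum at the reactant end of the path; the geometries were optimised in that medium too. The bond orders are of Wiberg's kind, in the IAO basis and the charges are IAO charges.

Now to C1 and its two neighbours, C8 and C3. 2% into the stretch of the path in which the bonds change, the electronic energy at B3LYP-D3(BJ)/ma-def2-SVP (with p functions on hydrogen) in a conductor-like polarizable continuum model of water stands at 5.3 kcal/mol above the minimum at the reactant end of the path; C1-C3 is 2.31 Å long (bond order 0.05), C8-C1 is 1.59 Å long (0.90).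

Where does the transition state lie? The transition state comes at 51% of the stretch of the path in which the bonds change.

How long are C1-C3 and C8-C1 at that point? 51% into the stretch of the path in which the bonds change, the electronic energy at B3LYP-D3(BJ)/ma-def2-SVP (with p functions on hydrogen) in a conductor-like polarizable continuum model of water stands at 22.0 kcal/mol above the minimum at the reactant end of the path; C1-C3 is 2.12 Å long (bond order 0.36), C8-C1 is 2.11 Å long (0.37).

How far have the two bonds changed by then, going by bond order? The two forming and breaking bonds have made 49% of their change in bond order at the transition state, on average: by that measure (under 40% early, over 60% late) it is central; where it lies on the way, in per cent of the stretch, is another measure.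

How high does the energy stand at the transition state? The calculation finds a barrier in electronic energy above the minimum at the reactant end of the path at B3LYP-D3(BJ)/ma-def2-SVP (with p functions on hydrogen) in a conductor-like polarizable continuum model of water that comes to 22.0 kcal/mol. Beside it the calculation puts a barrier in electronic energy above the minimum at the reactant end of the path at ωB97M-V/def2-TZVP//B3LYP-D3(BJ)/ma-def2-SVP (with p functions on hydrogen) in a conductor-like polarizable continuum model of water that comes to 24.1 kcal/mol.

Then the atoms to watch are again C1, C3 and C8. 98% into the stretch of the path in which the bonds change, the electronic energy at B3LYP-D3(BJ)/ma-def2-SVP (with p functions on hydrogen) in a conductor-like polarizable continuum model of water stands at 4.8 kcal/mol above the minimum at the reactant end of the path; C1-C3 is 1.59 Å long (bond order 0.90), C8-C1 is 2.31 Å long (0.04). The point at 98% of that stretch is not the path's end: its energy stands 5.4 kcal/mol above the minimum at the product end of the path. The calculation gives a reaction energy in electronic energy between the minima at the two ends of the path at B3LYP-D3(BJ)/ma-def2-SVP (with p functions on hydrogen) in a conductor-like polarizable continuum model of water that comes to -0.6 kcal/mol.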